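The 2-fluorophenyl member: `O=[S@@:4]1[CH2:1][C:9](c2ccccc2F)=[CH:5][CH2:6][O:3]1>>O=[S:4]=[O:3].Fc1ccccc1[C:9](=[CH2:1])[CH:5]=[CH2:6]`. The hydrogen member: `O=[S@@:4]1[CH2:1][CH:9]=[CH:5][CH2:6][O:3]1>>O=[S:4]=[O:3].[CH2:1]=[CH:9][CH:5]=[CH2:6]`. As drawn, from left to right, either reaction is a retro-hetero-Diels-Alder loss of sulfur dioxide from a sultine to a diene.

The two starting materials differ at one spot: C9 carries a 2-fluorophenyl ring in the 2-fluorophenyl member and a hydrogen in the hydrogen member. Each is a six-membered ring running S4, C1, C9, C5, C6, O3 and back to S4, with a further oxygen double-bonded to S4 outside the ring. The one carbon-carbon double bond of that ring lies between C9 and C5. In both members two bonds break, C1-S4 and C6-O3, and the ring opens at those two places. No new bond joins atoms that were apart. C9-C5 drops to a single bond. C1-C9 rises to a double bond. C5-C6 rises to a double bond. O3-S4 rises to a double bond. The changed group stands on C9, an atom that keeps all its neighbours, next to C1, one end of the breaking C1-S4 bond. Both members give sulfur dioxide, made up of S4, O3 and the further oxygen. The other product is a diene with the chain C1, C9, C5, C6: butadiene in the hydrogen member, and butadiene bearing the 2-fluorophenyl group on C9 in the 2-fluorophenyl member.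

Which barrier is the lower is said only for gaps over 1.0 kcal/mol; all barriers here are electronic energies in the gas phase; either member's barrier starts from the reactant at its lowest located minimum; both levels use one set of geometries, optimised at B3LYP-D3(BJ)/def2-SVP. At B3LYP-D3(BJ)/def2-SVP the barrier is 19.8 kcal/mol for the 2-fluorophenyl member and 21.5 kcal/mol for the hydrogen member; the 2-fluorophenyl member's is the lower by 1.7 kcal/mol. At B3LYP-D3(BJ)/def2-TZVP one finds a barrier of 15.0 kcal/mol for the 2-fluorophenyl member and of 16.7 kcal/mol for the hydrogen member; the gap is 1.7 kcal/mol, and the lower barrier is the 2-fluorophenyl member's. With the change of level the 2-fluorophenyl member's barrier moves by -4.8 kcal/mol and the hydrogen member's by -4.8 kcal/mol; the gap, the hydrogen member's barrier less the 2-fluorophenyl member's, stays at +1.7 kcal/mol: unchanged to the tenth. With 240 pairs of 221 reactions of this class counted, a single barrier moves by a median of 4.4 kcal/mol, the gap of a pair by a median of 0.3 kcal/mol, signs left aside; eight of ten gaps stay within 1.0 kcal/mol; among the 117 pairs with a called gap at B3LYP-D3(BJ)/def2-SVP the order is the same at B3LYP-D3(BJ)/def2-TZVP for 105, the other way round for none and too close to call for 12; this pair is one of those counted. Where a further pair of the class comes in, the estimate of the gap at B3LYP-D3(BJ)/def2-TZVP is the gap at B3LYP-D3(BJ)/def2-SVP, to within 1.0 kcal/mol in eight cases of ten; a single barrier is another matter: its median move, 4.4 kcal/mol, is at least twice the gap's, 0.3 kcal/mol; what is counted is what the change of level does to a pair's gap, not the error of either level. The gap of this pair moves by 0.0 kcal/mol, which lies within the 1.0 kcal/mol that covers eight cases of ten; and the order stands: the lower barrier is the 2-fluorophenyl member's at B3LYP-D3(BJ)/def2-SVP and at B3LYP-D3(BJ)/def2-TZVP.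

How often such an estimate holds was counted on some computed cases of the class; for further cases it may hold less often.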